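`C[C@H](Cc1ccccc1)[c:8]1[n:9][s:2][c:4](=O)[o:5]1`

I start with the drawing. C8 sits in the ring and carries a side chain. That chain opens with a stereogenic carbon bearing a methyl group and a benzyl group. C8 is bonded to N9 and to O5. N9 is bonded to S2. S2 is bonded to C4. C4 closes the ring through O5 and carries a carbonyl oxygen. So the ring has five atoms, three of them heteroatoms.

Here is the step as drawn: `C[C@H](Cc1ccccc1)[c:8]1[n:9][s:2][c:4](=O)[o:5]1>>C[C@H](Cc1ccccc1)[C:8]#[N+:9][S-:2].O=[C:4]=[O:5]`. The step drawn here, read from left to right, is a loss of carbon dioxide from a 1,3,4-oxathiazol-2-one to a nitrile sulfide.

I read off the breaks. Two bonds break: C8-O5 and S2-C4. Both are ring bonds. O5 stays on C4, and the two go off in carbon dioxide. S2 stays on N9, and N9 stays on C8.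

I turn to what the forecaster reasoned from the structures alone. The forecaster reasoned that a bond from sulfur to a carbonyl carbon would be long and weak. The forecaster argued that the carbonyl oxygen on C4 would help that cleavage along. The forecaster thought that C8-O5 would be shorter and stronger, and that it would wait for C8-N9 to gain triple-bond character. From this one would expect S2-C4 to lengthen first. The forecaster pictured a transition state with S2-C4 largely broken and C8-O5 only stretched. The second cleavage would finish past the saddle, which would give a path in two recognizable stages. The transition state should sit midway along the path. The forecaster guessed a barrier from a weak ring losing carbon dioxide and forming a high-energy dipole.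

Now I walk the path. Unless something else is named, an energy here is an electronic energy at B3LYP-D3(BJ)/def2-SVP in the gas phase, and a barrier is counted from the minimum at the reactant end of the path. Bond orders are Wiberg bond orders in the IAO basis and charges are IAO charges. I read C8-O5 and S2-C4. 1% into the stretch of the path in which the bonds change, the electronic energy at B3LYP-D3(BJ)/def2-SVP in the gas phase stands at 4.2 kcal/mol above the minimum at the reactant end of the path; C8-O5 is 1.43 Å long (bond order 0.98), S2-C4 is 1.85 Å long (0.98).

How high is the climb? The calculation gives a barrier in electronic energy above the minimum at the reactant end of the path at B3LYP-D3(BJ)/def2-SVP in the gas phase that comes to 32.8 kcal/mol. Beside it stands a barrier in electronic energy above the minimum at the reactant end of the path at ωB97M-V/def2-TZVP//B3LYP-D3(BJ)/def2-SVP in the gas phase that comes to 39.4 kcal/mol. The blind forecast of 31.0 kcal/mol for the barrier in electronic energy above the minimum at the reactant end of the path at B3LYP-D3(BJ)/def2-SVP in the gas phase lies 1.8 kcal/mol under the calculated value and counts as a hit.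

Where does the transition state lie? The transition state comes at 49% of the stretch of the path in which the bonds change. On its position, the blind forecast that the transition state would be central does not hold: judged by how far the bond changes have come, the transition state is late.

I read C8-O5 and S2-C4 once more. 50% into the stretch of the path in which the bonds change, the electronic energy at B3LYP-D3(BJ)/def2-SVP in the gas phase stands at 32.7 kcal/mol above the minimum at the reactant end of the path; C8-O5 is 2.04 Å long (bond order 0.26), S2-C4 is 2.22 Å long (0.50). The point at 50% of that stretch is not the path's end: its energy stands 25.3 kcal/mol above the minimum at the product end of the path. Next comes a reaction energy in electronic energy between the minima at the two ends of the path at B3LYP-D3(BJ)/def2-SVP in the gas phase that comes to 7.4 kcal/mol.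

Do C8-O5 and S2-C4 change together or one after the other? C8-O5 reaches half of its change at 33% of the stretch of the path in which the bonds change, and S2-C4 reaches half of its change at 48% of that stretch. At the transition state, S2-C4 is less advanced than C8-O5. The blind forecast that S2-C4 would change before C8-O5 along the path does not hold: along the path S2-C4 lags behind C8-O5.

As for the shape of the path, the forecast that the path would run in two stages does not hold: along the path the bonds change in one stage.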